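Notes to self on the ketene and the aldehyde. I start at the reactant end, with both partners intact: `C[CH:3]=[C:8]=O.O=[N+]([O-])c1cccc([CH:4]=[O:1])c1>>C[C@H:3]1[C:8](=O)[O:1][C@@H:4]1c1cccc([N+](=O)[O-])c1`. As drawn, from left to right, this step is a [2+2] cycloaddition of a ketene with a carbonyl compound to a beta-lactone.

First, what is on the left. In `C[CH:3]=[C:8]=O`, C3 carries a methyl group and one hydrogen and is double-bonded to C8, and C8 holds a doubly bonded oxygen of its own. In `[O:1]=[CH:4]c1cccc([N+](=O)[O-])c1`, C4 is the aldehyde carbon: it carries one hydrogen and the benzene ring, and it is double-bonded to O1. The same ring holds a nitro group, meta to the aldehyde carbon, and the drawing leaves that group untouched.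

Now what has to change, reading the drawing alone. C3-C4 forms, and C8-O1 forms. C3-C8 drops to a single bond, and C4-O1 drops to a single bond. The oxygen on C8 that came with the ketene stays doubly bonded. The product as drawn, `C[C@H]1C(=O)O[C@@H]1c1cccc([N+](=O)[O-])c1`, holds a four-membered ring of three carbons and one oxygen, with the methyl group and the nitrophenyl group on neighbouring ring carbons.

Three things are open: the height of the climb, the place of its top, and the order of the two new bonds. The conventions come next. For these notes, energies are given in electronic energy at B3LYP-D3(BJ)/def2-SVP in the gas phase, unless something else is named, and a barrier is counted from the complex of the two partners. Also, the bond orders are of Wiberg's kind, in the IAO basis.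

Take the two new bonds, C3-C4 and C8-O1: at 2% of the stretch of the path in which the bonds change the electronic energy at B3LYP-D3(BJ)/def2-SVP in the gas phase is 12.2 kcal/mol above the complex of the two partners, with C3-C4 at 2.81 Å (bond order 0.03), C8-O1 at 2.20 Å (0.10).

Where does the transition state lie? The transition state lies at 32% of the stretch of the path in which the bonds change. Judged by how far the bond changes have come, the transition state is central.

What do C3-C4 and C8-O1 look like at that saddle point? At 32% of the stretch of the path in which the bonds change the electronic energy at B3LYP-D3(BJ)/def2-SVP in the gas phase is 22.0 kcal/mol above the complex of the two partners, with C3-C4 at 2.55 Å (bond order 0.25), C8-O1 at 1.64 Å (0.57).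

The climb to that saddle point comes out as a 22.0 kcal/mol barrier in electronic energy above the complex of the two partners at B3LYP-D3(BJ)/def2-SVP in the gas phase. Beside it I note a 27.0 kcal/mol barrier in electronic energy above the complex of the two partners at ωB97M-V/def2-TZVP//B3LYP-D3(BJ)/def2-SVP in the gas phase.

Do C3-C4 and C8-O1 change together or one after the other? Along the path C3-C4 lags behind C8-O1. Taking the two bonds separately, C8-O1 reaches half of its change at 30% of the stretch of the path in which the bonds change, and C3-C4 reaches half of its change at 55% of that stretch. The path has a single stage.

Downstream of the saddle point, check C3-C4 and C8-O1 again: at 98% of the stretch of the path in which the bonds change the electronic energy at B3LYP-D3(BJ)/def2-SVP in the gas phase is 4.5 kcal/mol below the complex of the two partners, with C3-C4 at 1.70 Å (bond order 0.90), C8-O1 at 1.38 Å (0.98).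

The point at 98% of that stretch is not the path's end: its energy stands 20.2 kcal/mol above the minimum at the product end of the path. For the whole step, the calculation gives a -24.7 kcal/mol reaction energy in electronic energy between the minima at the two ends of the path at B3LYP-D3(BJ)/def2-SVP in the gas phase.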